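`c1ccc(O[C:9]2=[CH:7][CH2:3][N:5]=[N:6][CH2:2]2)cc1`

I begin with the bonds. C2-N6 breaks. C3-N5 breaks. Those two bonds break, and the drawn step marks none as forming between atoms that were apart. The others change order. C2-C9 rises to a double bond. C7-C3 rises to a double bond. N5-N6 rises to a triple bond. C9-C7 drops to a single bond.

Now the structures. The ring of `[CH:7]1=[C:9](Oc2ccccc2)[CH2:2][N:6]=[N:5][CH2:3]1` has six atoms: C9, C7, C3, N5, N6 and C2. The phenoxy group stands on C9. Both nitrogens leave as `N#N`, and the four ring carbons stay in `C=CC(=C)Oc1ccccc1`, still carrying the phenoxy group.

The step drawn here, read from left to right, is a retro-Diels-Alder loss of dinitrogen from a 3,6-dihydropyridazine to a diene.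

That leaves me with open questions. How high is the saddle point of this step? How much energy separates the two sides? How much do those two numbers differ from level to level?

I fix the structures before I touch an energy. The saddle point and the minima on both sides were optimised at B3LYP-D3(BJ)/def2-SVP. Every other level I take up is a single point on those geometries. I also need one convention. Unless something else is named, an energy here is an electronic energy at B3LYP-D3(BJ)/def2-SVP in the gas phase, and a barrier is counted from the reactant at its lowest located minimum.

I start at the level of the geometries. The calculation finds a barrier in electronic energy above the reactant at its lowest located minimum at B3LYP-D3(BJ)/def2-SVP in the gas phase that comes to 10.2 kcal/mol. Beside it stands a reaction energy of -32.8 kcal/mol in electronic energy between the separate, relaxed molecules of the two sides at B3LYP-D3(BJ)/def2-SVP in the gas phase.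

Now I go through the other levels one by one. I begin with the nearest name, which keeps the basis set. What barrier comes out? Next comes a barrier in electronic energy above the reactant at its lowest located minimum at B3LYP/def2-SVP//B3LYP-D3(BJ)/def2-SVP in the gas phase that comes to 10.1 kcal/mol. And the two sides? With it comes a reaction energy of -36.5 kcal/mol in electronic energy between the separate, relaxed molecules of the two sides at B3LYP/def2-SVP//B3LYP-D3(BJ)/def2-SVP in the gas phase. In electronic energy in the gas phase, the change from B3LYP-D3(BJ)/def2-SVP to B3LYP/def2-SVP//B3LYP-D3(BJ)/def2-SVP moves the barrier, counted from the reactant at its lowest located minimum, by 0.1 kcal/mol, which counts as about the same.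

Now I change the basis set. What is the barrier there? I have a barrier in electronic energy above the reactant at its lowest located minimum at B3LYP/6-31G(d)//B3LYP-D3(BJ)/def2-SVP in the gas phase that comes to 9.2 kcal/mol. There is also a reaction energy of -34.6 kcal/mol in electronic energy between the separate, relaxed molecules of the two sides at B3LYP/6-31G(d)//B3LYP-D3(BJ)/def2-SVP in the gas phase. In electronic energy in the gas phase, the change from B3LYP-D3(BJ)/def2-SVP to B3LYP/6-31G(d)//B3LYP-D3(BJ)/def2-SVP moves the barrier, counted from the reactant at its lowest located minimum, by 1.0 kcal/mol, which counts as about the same.

I keep that basis set and change the functional. What does this single point give? It has a barrier in electronic energy above the reactant at its lowest located minimum at M06-2X/6-31G(d)//B3LYP-D3(BJ)/def2-SVP in the gas phase that comes to 12.8 kcal/mol. Beside that stands a reaction energy of -32.4 kcal/mol in electronic energy between the separate, relaxed molecules of the two sides at M06-2X/6-31G(d)//B3LYP-D3(BJ)/def2-SVP in the gas phase. In electronic energy in the gas phase, the change from B3LYP-D3(BJ)/def2-SVP to M06-2X/6-31G(d)//B3LYP-D3(BJ)/def2-SVP raises the barrier, counted from the reactant at its lowest located minimum, by 2.6 kcal/mol.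

I go back to the basis set I began with and take another functional. How high is the saddle point now? Here I read a barrier in electronic energy above the reactant at its lowest located minimum at PBE0-D3(BJ)/def2-SVP//B3LYP-D3(BJ)/def2-SVP in the gas phase that comes to 14.3 kcal/mol. The two sides come with a reaction energy of -24.7 kcal/mol in electronic energy between the separate, relaxed molecules of the two sides at PBE0-D3(BJ)/def2-SVP//B3LYP-D3(BJ)/def2-SVP in the gas phase. In electronic energy in the gas phase, the change from B3LYP-D3(BJ)/def2-SVP to PBE0-D3(BJ)/def2-SVP//B3LYP-D3(BJ)/def2-SVP raises the barrier, counted from the reactant at its lowest located minimum, by 4.1 kcal/mol.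

One level remains, with a name of its own for both functional and basis set. What does it give for the same saddle point? I have a barrier in electronic energy above the reactant at its lowest located minimum at ωB97X-D/def2-TZVP//B3LYP-D3(BJ)/def2-SVP in the gas phase that comes to 14.1 kcal/mol. For the two sides there is a reaction energy of -36.0 kcal/mol in electronic energy between the separate, relaxed molecules of the two sides at ωB97X-D/def2-TZVP//B3LYP-D3(BJ)/def2-SVP in the gas phase. In electronic energy in the gas phase, the change from B3LYP-D3(BJ)/def2-SVP to ωB97X-D/def2-TZVP//B3LYP-D3(BJ)/def2-SVP raises the barrier, counted from the reactant at its lowest located minimum, by 4.0 kcal/mol.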